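How high is the barrier that a turn of the amide bond in this molecule must cross? The molecule is `c1cccc2CCC[C@H:1](c21)[N:5]([CH3:3])[C:2](=[O:4])[CH2:6]n1c(=O)c(c(cn1)Br)Br`. Both energies and geometries were computed with OrbMol v2 (a neural network potential). A pyridazinone ring bearing bromine on adjacent carbons is attached through its ring nitrogen to the methylene carbon C6, and C6 is bonded to the carbonyl carbon C2, which bears O4. C2 is also bonded to N5, and N5 carries the methyl carbon C3 and the ring carbon C1. C1 is the stereocentre of a tetrahydronaphthalene unit and is bonded directly to its benzene ring. The motion is a turn around the carbon-nitrogen bond in a tertiary amide. The drawing fixes the connections and leaves the motion open. Which group lies on the side of O4 at each end of the turn? How do the groups on N5 pass the carbonyl on the way? Does N5 stay in the plane of its neighbours? What happens to C2-N5 and to the bonds beside it? Do the ends of the turn lie at the same energy? The side of O4 is held by C3 in the form it leaves and by C1 in the form it reaches. The torsion O4-C2-N5-C3 moves from about -5° in the form it leaves to 76° in the transition structure and to about 175° in the form it reaches. The torsion angle O4-C2-N5-C1 runs from about -170° through -57° at the saddle point to about -15°. At the saddle point both groups on N5 lean toward O4, one on each face of the carbonyl plane. C2-N5 comes to 1.43 Å at the saddle, against 1.36 Å in the form it leaves and 1.35 Å in the form it reaches. The total of the bond angles around N5 moves from 359° through about 340° in the transition state to 360°. In the form it leaves C2-O4 is 1.22 Å, at the transition state 1.20 Å, in the form it reaches 1.22 Å. C2-C6 moves from 1.53 Å through 1.51 Å in the transition structure to 1.54 Å. The potential was fitted to ωB97M-V in def2-TZVPD. The same calculation gives the energies along the path. The measure is gas-phase electronic energy, from the starting form. The path passes through a saddle point 15.1 kcal/mol above the start. The path started from one initial conformer. The step ends 1.8 kcal/mol above its start. The form reached at the end of the turn faces a return barrier of 13.3 kcal/mol. Only one of the two ways over the top was computed.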